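Start with what the drawing shows: `Br[C@@H:9]1[CH2:6][CH:5]=[N:1]1>>Br/[CH:9]=[N:1]/[CH:5]=[CH2:6]`. Bromine stands on C9, a ring carbon that also carries one hydrogen and is bonded to N1 and to C6. C6 is a methylene carbon, and its other neighbour is C5. C5 carries one hydrogen and the double bond to N1. The ring of the reactant has four atoms. What has to happen to reach the open chain on the right? C6-C9 breaks, C6-C5 rises to a double bond, N1-C9 rises to a double bond, and C5-N1 drops to a single bond. The step drawn here, read from left to right, is a four-electron ring opening of a 1-azetine. Bromine stays on C9 throughout.

Two things remain open. How high is the saddle point between the two ends? And when somebody quotes the barrier of this step, which kind of energy is meant? A sceptic settles the terms ahead of any number. Unless something else is named, an energy here is an electronic energy at ωB97M-V/def2-TZVP on geometries from B3LYP-D3(BJ)/def2-SVP in the gas phase, and a barrier is counted from the reactant at its lowest located minimum. The calculation gives a barrier of 32.8 kcal/mol in electronic energy above the reactant at its lowest located minimum at ωB97M-V/def2-TZVP//B3LYP-D3(BJ)/def2-SVP in the gas phase.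

What does the zero-point energy do to it? With that term included, the step has a barrier of 31.1 kcal/mol in electronic energy with zero-point energy above the reactant at its lowest located minimum at ωB97M-V/def2-TZVP//B3LYP-D3(BJ)/def2-SVP in the gas phase. What is the enthalpy of activation? It is the heat taken up at constant pressure in passing from the reactant to the transition state. For this saddle point, the calculation arrives at a barrier of 31.1 kcal/mol in enthalpy above the reactant at its lowest located minimum at ωB97M-V/def2-TZVP//B3LYP-D3(BJ)/def2-SVP in the gas phase. What does free energy make of it? In the harmonic treatment the step has a barrier of 31.1 kcal/mol in free energy (harmonic, 1 atm) above the reactant at its lowest located minimum at ωB97M-V/def2-TZVP//B3LYP-D3(BJ)/def2-SVP in the gas phase. How large is the move from electronic to free energy with the functional that made the geometries? Going from electronic energy to free energy (harmonic, 1 atm) at B3LYP-D3(BJ)/def2-SVP in the gas phase lowers the barrier, counted from the reactant at its lowest located minimum, by 1.7 kcal/mol. Do the low modes change the answer? Treated after Grimme, the low modes give a barrier of 31.1 kcal/mol in free energy (low modes after Grimme, 1 atm) above the reactant at its lowest located minimum at ωB97M-V/def2-TZVP//B3LYP-D3(BJ)/def2-SVP in the gas phase. What of the standard state? Counted for the molar standard, the step shows a barrier of 31.1 kcal/mol in free energy (harmonic, 1 M) above the reactant at its lowest located minimum at ωB97M-V/def2-TZVP//B3LYP-D3(BJ)/def2-SVP in the gas phase. With the low modes after Grimme as well, it shows a barrier of 31.1 kcal/mol in free energy (low modes after Grimme, 1 M) above the reactant at its lowest located minimum at ωB97M-V/def2-TZVP//B3LYP-D3(BJ)/def2-SVP in the gas phase.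

Where does the step lead? The step has a reaction energy in electronic energy between the minima at the two ends of the path at ωB97M-V/def2-TZVP//B3LYP-D3(BJ)/def2-SVP in the gas phase that comes to -3.8 kcal/mol. The path shows a reaction energy in electronic energy between the minima at the two ends of the path at B3LYP-D3(BJ)/def2-SVP in the gas phase that comes to -8.9 kcal/mol.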